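The bonds to be made in `CC(=O)[N-:3][N+:8](C)=[CH2:1].CCO[C:2]#[CH:5]>>CCO[C:2]1=[CH:5][CH2:1][N:8](C)[N:3]1C(C)=O` are C1-C5 and N3-C2. As drawn, from left to right, this step is a 1,3-dipolar cycloaddition of an azomethine imine to an alkyne. The list of changes goes on with two bonds that stay in place and lose order as drawn, and nothing is broken outright: C1-N8 drops to a single bond, and C5-C2 drops to a double bond.

Take the azomethine imine atom by atom. C1 is a methylene end with two hydrogens, joined by its double bond to N8. N8 holds the formal positive charge, and besides C1 it is bonded to a methyl group and to N3. N3 holds the formal negative charge, and its two neighbours are N8 and the carbonyl carbon of an acetyl group. The three atoms C1, N8 and N3 are the chain that the alkyne has to bridge, with C1 and N3 as its ends.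

The alkyne has two different ends as well. C5 bears a single hydrogen. C2 bears an ethoxy group, bonded through the ether oxygen. As drawn, the two partners meet in one particular sense: the methylene end C1 joins the hydrogen-bearing C5, and N3, with its acetyl group, joins C2, with its ethoxy group.

The product holds a five-membered ring with two adjacent nitrogen atoms and one carbon-carbon double bond. Reading round it from N3, the path goes to N8, then C1, then C5, then C2, and back to N3. Every substituent stays on its atom. N8 keeps its methyl group, N3 keeps its acetyl group outside the ring, and C2 keeps its ethoxy group. C2 now has the ether oxygen and N3 as neighbours and carries the double bond to C5, which still bears its hydrogen. C1 has become a ring methylene between N8 and C5. The nitrogen-nitrogen bond is drawn single on both sides, and the two formal charges of the azomethine imine are gone from the drawn product.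

How far have C1-C5 and N3-C2 come at the saddle point?

A bond's progress is the share made of its change in Wiberg bond order from end to end of the path; the energies, electronic, in the gas phase, at B3LYP-D3(BJ)/def2-SVP, count from the complex of the two partners. The barrier comes to 9.2 kcal/mol, the reaction energy to -62.4 kcal/mol. The saddle point in numbers: C1-C5 2.13 Å (bond order 0.35) and N3-C2 2.61 Å (bond order 0.14). At the saddle point the two forming bonds have come 24% of their way on the mean; its class, 57 steps computed alike, has a median of 24%, with eight of ten from 23% to 26%: this step lies at that median. Halved at the median of their reaction energies, -58.7 kcal/mol, these steps show a median of 24% at the saddle points of the more downhill half and of 25% in the other half: in this class the two halves do not part clearly; this step is of the more downhill half. Beside two other classes computed alike, from the most downhill on, each with its median reaction energy and the median of how far the bonds have come at its saddle points: this step's class, 57 steps: -58.7 kcal/mol, 24%; a retro-Diels-Alder loss of an alkene from a bicyclooctadiene to an arene, 43 steps: -10.3 kcal/mol, 50%; a 1,3-dipolar cycloaddition of nitrous oxide to an alkene, 71 steps: +0.9 kcal/mol, 42%. At the more reliable ωB97M-V/def2-TZVP the median reaction energy for the 1,3-dipolar cycloaddition of nitrous oxide to an alkene would be about -5 kcal/mol in place of +0.9 kcal/mol, so over half of the steps counted for it are downhill, not uphill.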